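Let us put the step on the board: `CCCSc1nc(NC2CC2)c2nnn([C@@H]3C[C@H](O)[C@@H](O)[C@H]3[OH:1])c2n1.CC(C)[C:7](=O)[n+:8]1ccc(N2CCCC2)cc1.CC(C)C(=O)[O-:2]>>CCCSc1nc(NC2CC2)c2nnn([C@@H]3C[C@H](O)[C@@H](O)[C@H]3[O:1][C:7](=O)C(C)C)c2n1.CC(C)C(=O)[OH:2].c1c[n:8]ccc1N1CCCC1`. The drawing shows an acyl transfer from an acyl pyridinium ion to an alcohol, with a carboxylate taking the proton. Now we read the drawing, group by group. C7 carries a carbonyl oxygen and an isopropyl group, and its third neighbour is N8, the ring nitrogen with the formal positive charge. That ring is a pyridine ring, with a pyrrolidine ring on the carbon para to N8. The substrate has a five-membered carbon ring with three hydroxyl groups. O1 is the oxygen of one of them. The carbon bearing O1 has two neighbours in that ring: one carries another hydroxyl group, and the other carries a nitrogen of the fused ring system. O2 is an oxygen of the isobutyrate, which has a formal negative charge and an isopropyl group of its own. In the reactant H1 is bonded to O1; in the product the former H1 is bonded to O2. Across the step, O1-C7 forms, H1-O2 forms, C7-N8 breaks and O1-H1 breaks.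

So we ask about the transition state. How close are O1 and C7 there? How long is C7-N8? Where does H1 stand between O1 and O2? On the carbon side, the computed structure shows O1-C7 of length 2.06 Å in the transition structure, beside O1-C7 measuring 1.35 Å at the path's product end. The bond to the pyridine nitrogen shows C7-N8 at 1.52 Å in the transition structure, beside C7-N8 of length 1.48 Å at the reactant end of the path. On the hydrogen side, the computation finds O1-H1 measuring 1.18 Å in the transition state and H1-O2 at 1.22 Å at the saddle. Beside these we write O1-H1 at 1.00 Å at the reactant end and H1-O2 at 0.99 Å at the product end of the path.

Lengths are one measure, and we want a second. We turn to bond orders, and Wiberg bond orders are those of GFN2-xTB. The carbon side has a bond order of 0.24 for O1-C7 at the saddle and a bond order of 0.83 for C7-N8. The hydrogen side has a bond order of 0.41 for O1-H1 and a bond order of 0.41 for H1-O2.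

How high does the barrier lie, and where does the step finish? We fix the terms: gas-phase electronic energy is meant, measured from the minimum on the reactant side; at the reactant end the molecules lie together as a single complex. The origin of both geometries and energies is a neural network potential named OrbMol v2. The potential stands in for ωB97M-V with def2-TZVPD. Each electronic energy carries a correction from a small network trained on similar steps at the potential's target DFT level. For this step the computation returns a barrier of 5.1 kcal/mol. The step closes with a -17.6 kcal/mol reaction energy between the minima at either end, the products lying together as one complex. The barrier counts from a single conformer and arrangement of the partners, and a lower one is not ruled out. Electronic energies hold no zero-point energy, while a hydrogen moves in this step. The drawing leaves out a hydrogen bond from a hydroxyl hydrogen that stays on its atom to an oxygen (two bonds from O2), present at all three points. A hydrogen bond that is not drawn joins the former H1 to N8 at the end. At the end of this path the pyridine has left the carbon; a shallow tetrahedral adduct on the way is not ruled out at the reference level.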